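The fluoro member: `O=[C:4]=[CH:5]F.FC(F)(F)c1cccc([CH:3]=[O:6])c1>>O=[C:4]1[C@@H:5](F)[C@H:3](c2cccc(C(F)(F)F)c2)[O:6]1`

The ethyl member: `CC[CH:5]=[C:4]=O.FC(F)(F)c1cccc([CH:3]=[O:6])c1>>CC[C@H:5]1[C:4](=O)[O:6][C@@H:3]1c1cccc(C(F)(F)F)c1`

Read from left to right, both reactions drawn here are of one class: each is a [2+2] cycloaddition of a ketene with a carbonyl compound to a beta-lactone.

What stays the same in both: the aldehyde partner, a benzaldehyde with a trifluoromethyl group meta to the formyl group. It brings C3 and O6, doubly bonded to each other, and C3 also carries the aromatic ring and one hydrogen. The ketene partner has the same core in both as well: C5 is doubly bonded to C4, and C4 is doubly bonded to an oxygen of its own. That oxygen stays on C4 as a carbonyl oxygen all the way through.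

Bond changes, same for both members: C5-C3 forms and C4-O6 forms, so two bonds form. C5-C4 drops to a single bond and C3-O6 drops to a single bond. As drawn, nothing breaks outright; each of those atom pairs stays connected.

The one group that changes sits on C5, an atom that gains a bond. In the fluoro member it is a fluorine atom. In the ethyl member it is an ethyl group, attached through its methylene end. C5 carries one hydrogen besides that group in both ketenes.

Products: the fluoro member ends in a four-membered lactone with fluorine on the ring carbon beside the carbonyl, the ethyl member in the same ring with the ethyl group there. Around the ring, C3 is bonded to C5 and O6, and C4 is bonded to C5 and O6.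

Each structure is the one optimised at B3LYP-D3(BJ)/def2-SVP, whatever the level of its energy; which barrier is the lower is said only for gaps over 1.0 kcal/mol; either member's barrier starts from the separated molecules; the barriers are told in electronic energy, in the gas phase.

The barriers at B3LYP-D3(BJ)/def2-SVP are 5.7 kcal/mol for the fluoro member and 16.2 kcal/mol for the ethyl member, a gap of 10.5 kcal/mol with the fluoro member as the lower.

At B3LYP-D3(BJ)/def2-TZVP the barrier is 7.6 kcal/mol for the fluoro member and 18.8 kcal/mol for the ethyl member: the fluoro member has the lower one, by 11.2 kcal/mol.

Going from B3LYP-D3(BJ)/def2-SVP to B3LYP-D3(BJ)/def2-TZVP, the barrier of the fluoro member moves by +1.9 kcal/mol, that of the ethyl member by +2.6 kcal/mol; the gap between the two, counted as the ethyl member's barrier less the fluoro member's, changes from +10.5 kcal/mol to +11.2 kcal/mol, by 0.7 kcal/mol.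

With 461 pairs of 357 reactions of this class counted, the median size of a barrier's move is 2.8 kcal/mol, that of a gap's move 0.4 kcal/mol; 0.8 kcal/mol or less holds for eight of ten gaps; of the 338 pairs whose gap is called at B3LYP-D3(BJ)/def2-SVP, the order is kept at B3LYP-D3(BJ)/def2-TZVP by 323, turned round by none and too close to call for 15; this pair is one of those counted.

For a further pair of this class, take the gap at B3LYP-D3(BJ)/def2-SVP as the estimate of the gap at B3LYP-D3(BJ)/def2-TZVP, usually to within 0.8 kcal/mol; against a gap's 0.4 kcal/mol, a barrier's own median move is 2.8 kcal/mol: twice as much or more; the 0.8 kcal/mol comes from the spread of the gaps' moves and holds nothing of the error of either level.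

Here the gap moves by 0.7 kcal/mol and so lies within the 0.8 kcal/mol that eight of ten keep; the order of the two holds, with the fluoro member the lower at B3LYP-D3(BJ)/def2-SVP as at B3LYP-D3(BJ)/def2-TZVP.

How often such an estimate holds was counted on some computed cases of the class; for further cases it may hold less often.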